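In `CC(=O)/[CH:8]=[N+:4](/C)[O-:3]` the carbon C8 carries an acetyl group and a hydrogen, the nitrogen N4 carries a methyl group and a formal positive charge, and the oxygen O3 carries the formal negative charge. In `CC(=O)O[CH:2]=[CH2:1]` the alkene carbon C2 bears the oxygen of an acetate group, while C1 is an unsubstituted methylene end. The product `CC(=O)O[C@@H:2]1[O:3][N:4](C)[C@H:8](C(C)=O)[CH2:1]1` is a saturated ring of five atoms. Two bonds form: C8-C1 is a new bond, and O3-C2 is a new bond. C8-N4 drops to a single bond, and C1-C2 drops to a single bond. At the saddle point the reacting atoms form a ring of five atoms, in the exo arrangement, with the carbonyl of the acetyl group on C8 s-trans to the C8-N4 bond.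

How high is the barrier of this one saddle point, and how does the answer depend on the kind of energy and on the starting point of the count? A convention is needed before any value: unless something else is named, an energy here is an electronic energy at ωB97M-V/def2-TZVP on geometries from B3LYP-D3(BJ)/def2-SVP in the gas phase, and a barrier is counted from the separated molecules. On that convention the calculation finds a barrier of 10.8 kcal/mol in electronic energy above the separated molecules at ωB97M-V/def2-TZVP//B3LYP-D3(BJ)/def2-SVP in the gas phase.

What does each further kind of energy do to this value? Adding the vibrational ground level leads to a barrier of 12.1 kcal/mol in electronic energy with zero-point energy above the separated molecules at ωB97M-V/def2-TZVP//B3LYP-D3(BJ)/def2-SVP in the gas phase. The thermal terms then lead to a barrier of 11.4 kcal/mol in enthalpy above the separated molecules at ωB97M-V/def2-TZVP//B3LYP-D3(BJ)/def2-SVP in the gas phase. With the entropy term included, the computed result is a barrier of 25.5 kcal/mol in free energy (harmonic, 1 atm) above the separated molecules at ωB97M-V/def2-TZVP//B3LYP-D3(BJ)/def2-SVP in the gas phase. The size of this step is also available on the geometry level itself: going from electronic energy to free energy (harmonic, 1 atm) at B3LYP-D3(BJ)/def2-SVP in the gas phase raises the barrier, counted from the separated molecules, by 14.7 kcal/mol.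

The softest vibrations can be handled in another way. In the treatment after Grimme, the entropy of each vibration is interpolated between that of a harmonic oscillator and that of a free rotor, lying closer to the rotor the softer the vibration is, while zero-point energy and enthalpy remain harmonic. This treatment yields a barrier of 26.2 kcal/mol in free energy (low modes after Grimme, 1 atm) above the separated molecules at ωB97M-V/def2-TZVP//B3LYP-D3(BJ)/def2-SVP in the gas phase. The standard state is the remaining choice among the kinds of energy. With harmonic modes it leads to a barrier of 23.6 kcal/mol in free energy (harmonic, 1 M) above the separated molecules at ωB97M-V/def2-TZVP//B3LYP-D3(BJ)/def2-SVP in the gas phase, and with the other treatment of the soft vibrations to a barrier of 24.3 kcal/mol in free energy (low modes after Grimme, 1 M) above the separated molecules at ωB97M-V/def2-TZVP//B3LYP-D3(BJ)/def2-SVP in the gas phase.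

From where is the barrier counted? The two molecules form a complex ahead of the saddle point, and this complex is a second zero. Counting from it, the same saddle point has a barrier of 19.8 kcal/mol in electronic energy above the complex of the two partners at ωB97M-V/def2-TZVP//B3LYP-D3(BJ)/def2-SVP in the gas phase. The corresponding free energy is a barrier of 22.1 kcal/mol in free energy (harmonic, 1 M) above the complex of the two partners at ωB97M-V/def2-TZVP//B3LYP-D3(BJ)/def2-SVP in the gas phase. How far apart do the two zeros lie on the geometry level? There, counted from the complex of the two partners the barrier in electronic energy at B3LYP-D3(BJ)/def2-SVP in the gas phase is 11.8 kcal/mol higher than counted from the separated molecules. One caution: in a basis of this size each partner borrows the other's basis functions once the two are close, which lowers the complex and the transition state by a few kcal/mol against the separated molecules (basis-set superposition).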